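Start with the two partners side by side and nothing yet changed. One is `Br[C:5]#[N+:3][O-:9]`, a linear chain of three reacting atoms: C5 carries the bromine, N3 sits in the middle with the formal positive charge, and O9 at the end holds the formal negative charge. The other is `O=C(C1CC1)[CH:1]=[CH2:4]`, a vinyl ketone. Its alkene carbon C1 is attached to the carbonyl group, which has a cyclopropyl ring on its other side, and C4 is the free methylene end. The product is `O=C(C1CC1)[C@H:1]1[C:5](Br)=[N:3][O:9][CH2:4]1`, a five-membered ring holding one oxygen and one nitrogen.

Reading the drawings against each other gives the list of changes. C5-C1 forms, and O9-C4 forms. The triple bond C5-N3 drops to a double bond. The alkene bond C1-C4 drops to a single bond. In the product the ketone hangs on C1, next to the carbon with the bromine, and the methylene C4 is bonded to oxygen. At the saddle point the reacting atoms make a ring of five, and the enone has the s-cis shape.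

What a bench chemist wants to know from such a path is plain enough. How high is the climb? Where on the path does the top lie? Do the carbon-carbon bond and the carbon-oxygen bond close together, or does one end of the chain bite while the other waits?

Two conventions are needed for this. On the energies, energies are given in electronic energy at B3LYP-D3(BJ)/def2-SVP in the gas phase, unless something else is named, and a barrier is counted from the complex of the two partners. On the bonding, the charges are IAO charges and the bond orders are of Wiberg's kind, in the IAO basis.

Now walk along the path, watching the two gaps between the partners, from C5 to C1 and from O9 to C4. On the way up, at 25% of the stretch of the path in which the bonds change the electronic energy at B3LYP-D3(BJ)/def2-SVP in the gas phase is 9.3 kcal/mol above the complex of the two partners, with C5-C1 at 2.43 Å (bond order 0.15), O9-C4 at 2.33 Å (0.17).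

The next thing to ask is where the top is. According to the calculation, the transition state comes at 34% of the stretch of the path in which the bonds change. The height of that top is a barrier of 10.0 kcal/mol in electronic energy above the complex of the two partners at B3LYP-D3(BJ)/def2-SVP in the gas phase. A single-point energy on the same geometries gives a barrier of 12.5 kcal/mol in electronic energy above the complex of the two partners at ωB97M-V/def2-TZVP//B3LYP-D3(BJ)/def2-SVP in the gas phase.

Past the top, the same two contacts are still the ones to keep an eye on, now with the ring closing around them. On the product side, at 77% of the stretch of the path in which the bonds change the electronic energy at B3LYP-D3(BJ)/def2-SVP in the gas phase is 11.7 kcal/mol below the complex of the two partners, with C5-C1 at 1.84 Å (bond order 0.76), O9-C4 at 1.81 Å (0.71).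

That leaves the question of sequence for the two ends of the three-atom chain. Followed over the whole stretch, along the path O9-C4 and C5-C1 change together.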